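Start with the groups in `CS[C@]1(C)C[C@@H:5]2[CH:2]=[N:1][C@H:6]1[N:9]=[N:7]2`. The substituents all stand on one carbon, a quaternary ring carbon that carries a methyl group and a methylthio group. That carbon is bonded directly to C6, so both groups sit one atom away from a reacting atom. C6 carries one hydrogen and is also bonded to N1 and N9. C5 carries one hydrogen and is bonded to C2, N7 and a ring methylene, and that methylene links C5 to the quaternary carbon. C2 carries one hydrogen. N1, N7 and N9 carry no substituent at all.

The skeleton is a bicycle with C5 and C6 as bridgeheads. Three bridges of two atoms each join them: C2 and N1, doubly bonded to each other; N7 and N9, also doubly bonded to each other; and the methylene with the quaternary carbon. Any two of these bridges make up a six-membered ring.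

In the reaction the bridge of two nitrogens leaves. C5-N7 breaks and N9-C6 breaks, and N7-N9 rises to a triple bond in the departing `N#N`. In the same step C5-C2 rises to a double bond, C6-N1 rises to a double bond, and N1-C2 drops to a single bond.

What remains is `CS[C@@]1(C)[CH:6]=[N:1][CH:2]=[CH:5]C1`, a single six-membered ring that runs N1, C6, the quaternary carbon, the methylene, C5, C2 and back to N1. The methyl and methylthio groups both stay on the quaternary carbon, which is still bonded to C6. The methylene still stands between the quaternary carbon and C5. C2, C5 and C6 each keep their hydrogen. C5 and C6 are stereocentres in the bicycle and stop being stereocentres in the product, where the quaternary carbon is the one stereocentre left.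

40 reactions that we have computed ourselves make up a card of this reaction's class: each, as drawn, a retro-Diels-Alder loss of dinitrogen from the bicyclic adduct of an azine and an alkene, each with a path that joins its two ends; all of them start from the adduct of a 1,2,4-triazine and a 1,1-disubstituted alkene. Energies are electronic energies at ωB97M-V/def2-TZVP//B3LYP-D3(BJ)/def2-SVP in the gas phase; a barrier counts from the minimum at the reactant end of the path. The card's barriers have a median of 10.2 kcal/mol; eight of ten lie between 9.3 kcal/mol and 11.2 kcal/mol. How far such an estimate carries, the members show: left out in turn and given the median of the others, they are missed by 0.7 kcal/mol on the mean; for 100% of them the estimate lies within two kcal/mol. The card's estimate for this reaction, made without it, comes to 10.3 kcal/mol. The barrier from the calculation itself is 9.3 kcal/mol. Against the card's middle eight tenths this barrier lies at the span's lower edge. The estimate came out 1.0 kcal/mol too high, a miss about as large as the card's mean error of 0.7 kcal/mol. At the saddle point, for C5-N7 eight of ten of the card's reactions have 1.80 Å to 1.87 Å, the card estimates 1.82 Å, and the calculation gives 1.82 Å; for N9-C6 eight of ten of the card's reactions have 1.77 Å to 1.84 Å, the card estimates 1.82 Å, and the calculation gives 1.79 Å. The saddle point is early, judged by how far the bond changes have come.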